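The question is where on its path the saddle point of this step lies, and where that places the step among its like.

At the reactant end of the path, before any bond has started to change, the two partners are intact and stand on the left of the reaction as drawn: `C[N-:3][N+:2]#[C:7]c1ccc(F)cc1.C[N:5]=[CH2:8]>>C[N:3]1[N:2]=[C:7](c2ccc(F)cc2)[N:5](C)[CH2:8]1`.

As drawn, from left to right, this step is a 1,3-dipolar cycloaddition of a nitrile imine to an imine.

The nitrile imine `C[N-:3][N+:2]#[C:7]c1ccc(F)cc1` is an open chain of three reacting atoms, N3, N2 and C7. N3 carries a methyl group and the formal negative charge. N2 carries the formal positive charge and has no substituent of its own: it is bonded to N3 and, by a triple bond, to C7. C7 carries a phenyl ring with fluorine para to the point of attachment, and no bond of that ring is among those that change.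

The imine `C[N:5]=[CH2:8]` brings two reacting atoms, N5 and C8, joined by a double bond. N5 carries a methyl group. C8 is a methylene end, with two hydrogens and no other group.

The reacting atoms thus carry three groups: a methyl group on N3, a methyl group on N5 and the fluorophenyl ring on C7. N2 bears no group, and C8 bears hydrogen alone.

The right-hand side of the reaction is the product `C[N:3]1[N:2]=[C:7](c2ccc(F)cc2)[N:5](C)[CH2:8]1`. Two new bonds are needed to reach it. C7-N5 is one new bond, joining the ring-bearing carbon of the nitrile imine to the nitrogen of the imine. N3-C8 is the other new bond, joining the methyl-bearing nitrogen of the nitrile imine to the methylene end of the imine. No bond breaks as drawn. In the same step C7-N2 drops to a double bond, and N5-C8 drops to a single bond. N3-N2 is drawn as a single bond on both sides.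

The product is drawn with no formal charges. It holds a ring of five atoms, N3, N2, C7, N5 and C8, in which the methylene carbon C8 stands between the two methyl-bearing nitrogens.

Between the two ends of the path lies the saddle point, where the reacting atoms form a ring of five atoms.

Energies are electronic, at B3LYP-D3(BJ)/def2-SVP in the gas phase, counted from the complex of the two partners; how far a bond has come means the share made of its change in Wiberg bond order between the path's two ends.

9.0 kcal/mol up to the saddle point, -52.5 kcal/mol from end to end of the path.

At the saddle point C7-N5 measures 2.17 Å (bond order 0.25) and N3-C8 measures 2.42 Å (bond order 0.18).

The 39 steps of its class, computed alike, have a median of 21% for how far the two forming bonds have come at the saddle point, and eight of ten lie between 19% and 24%; here it is 21% on the mean: this step lies inside that span.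

Up to a reaction energy of -52.4 kcal/mol, their median, these steps make up the more downhill half, with saddle points at a median of 20%; the other half at 22%: 2 points apart, the more downhill half the less far along, but step by step the tie is weak (a correlation of +0.39 between reaction energy and progress; under +0.50): in this class the two halves do not part clearly; this step is of the more downhill half.

Three classes, computed alike and ordered by their median reaction energies, each with that median and, behind it, the median of how far the bonds have come at its saddle points: this step's own class, 39 steps: -52.4 kcal/mol, 21%; 35 steps of the kind a 1,3-dipolar cycloaddition of a nitrile oxide to an imine: -33.2 kcal/mol, 24%; 198 steps of the kind a retro-Diels-Alder loss of an alkyne from a 7-oxanorbornadiene to a furan: +11.1 kcal/mol, 60%.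

On a next step of this step's class allow for 3 points to either side of the class's median: eight of ten or more of its steps lie within that.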